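Bonds to make and break, from this drawing: `C/[N:3]=[CH:8]/[CH:7]=[N+:6]=[N-:5]>>C[n:3]1[cH:8][cH:7][n:6][n:5]1`. The one new bond is N3-N5, and no bond is marked to break outright. C8-C7 gains double-bond character, while N3-C8, C7-N6 and N6-N5 give up part of theirs. Reading the left side along the chain, the methyl group sits on N3, N3 is double-bonded to C8, C8 is joined to C7, and C7 is double-bonded to N6. N6 carries the plus charge and N5 the minus charge. The hydrogens stay on C8 and C7, and nothing leaves, so both sides hold the same atoms. On the right the formal charges are gone, and the chain has become a five-membered ring of three nitrogens and two carbons.

The step drawn here, read from left to right, is a ring closure of an alpha-diazoimine to a 1,2,3-triazole.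

A synthetic chemist wants one number from this, the height of the pass between chain and ring. How high is it? From which starting point is it counted? And does the figure move when the energy method changes while the structures stay as they are?

For the numbers that come next, energies are given in electronic energy at ωB97M-V/def2-TZVP//B3LYP-D3(BJ)/def2-SVP in the gas phase, unless something else is named, and a barrier is counted from the reactant at its lowest located minimum. The ring closure needs a 9.7 kcal/mol barrier in electronic energy above the reactant at its lowest located minimum at ωB97M-V/def2-TZVP//B3LYP-D3(BJ)/def2-SVP in the gas phase.

Now the starting point. This is one molecule closing on itself, so there are no two partners to pull apart. A second count of the climb comes to a 9.7 kcal/mol barrier in electronic energy above the minimum at the reactant end of the path at ωB97M-V/def2-TZVP//B3LYP-D3(BJ)/def2-SVP in the gas phase.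

Next, keep the structures and swap the energy method. On the geometries optimised at B3LYP-D3(BJ)/def2-SVP, the saddle point's and those of the minima on both sides, the barrier in electronic energy above the reactant at its lowest located minimum in the gas phase comes to 7.9 kcal/mol at B3LYP-D3(BJ)/def2-SVP, 9.1 kcal/mol at B3LYP-D3(BJ)/def2-TZVP, 11.4 kcal/mol at M06-2X/6-311+G(d,p), 10.9 kcal/mol at M06-2X/6-31G(d) and 9.7 kcal/mol at ωB97M-V/def2-TZVP.

The method used for the geometries makes a natural reference for each swap. Staying with that functional, set against B3LYP-D3(BJ)/def2-SVP, B3LYP-D3(BJ)/def2-TZVP//B3LYP-D3(BJ)/def2-SVP raises the barrier, counted from the reactant at its lowest located minimum, by 1.2 kcal/mol, both in electronic energy in the gas phase. Turning to the other functional, set against B3LYP-D3(BJ)/def2-SVP, M06-2X/6-311+G(d,p)//B3LYP-D3(BJ)/def2-SVP raises the barrier, counted from the reactant at its lowest located minimum, by 3.5 kcal/mol, both in electronic energy in the gas phase. With its second basis set, set against B3LYP-D3(BJ)/def2-SVP, M06-2X/6-31G(d)//B3LYP-D3(BJ)/def2-SVP raises the barrier, counted from the reactant at its lowest located minimum, by 3.0 kcal/mol, both in electronic energy in the gas phase.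

Where does the step lead once the ring is closed?

The closure shows a reaction energy of -22.2 kcal/mol in electronic energy between the minima at the two ends of the path at B3LYP-D3(BJ)/def2-SVP in the gas phase.

It also shows a reaction energy of -26.6 kcal/mol in electronic energy between the minima at the two ends of the path at ωB97M-V/def2-TZVP//B3LYP-D3(BJ)/def2-SVP in the gas phase.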